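`[N-:2]=[N+:3]=[O:4].C[C:7](C)=[CH:6]C(=O)C(F)(F)F`

Two methyl groups sit on C7 of `C[C:7](C)=[CH:6]C(=O)C(F)(F)F`, and C6, the other end of its double bond, carries one hydrogen and a carbonyl group that bears a trifluoromethyl group. The partner `[N-:2]=[N+:3]=[O:4]` is an unbranched chain of three atoms, with a negative formal charge on N2, a positive formal charge on N3, and O4 at the other end. On the product side stands `C[C:7]1(C)[O:4][N:3]=[N:2][C@@H:6]1C(=O)C(F)(F)F`.

As drawn, from left to right, this step is a 1,3-dipolar cycloaddition of nitrous oxide to an alkene.

Which bonds are new on the product side? O4-C7 forms: the oxygen end of the chain is joined to the carbon with the two methyl groups. N2-C6 forms: the nitrogen end is joined to the carbon with the hydrogen and the carbonyl group. The ring so closed has five atoms, in the sequence C7, O4, N3, N2, C6.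

Which bonds are gone? No connection between two atoms is lost. O4-N3 drops to a single bond, and C7-C6 drops to a single bond.

What do the drawn atoms look like on the product side? The formal charges on N2 and N3 are absent. C7 has four neighbours and no hydrogen. C6 has four different neighbours and is a stereocentre, drawn as one configuration.

The geometries come from B3LYP-D3(BJ)/def2-SVP and stay the same at both levels; reaction energies are differences between the separate, relaxed molecules of the two sides; electronic energies in the gas phase are used throughout.

The reaction energy of this step is 0.1 kcal/mol at B3LYP-D3(BJ)/def2-SVP, -5.6 kcal/mol at ωB97M-V/def2-TZVP: the reaction energy shifts by -5.7 kcal/mol; the reaction energy's sign turns between the two levels.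

In this class, with 284 steps counted, the same change of level shifts the reaction energy by -4.8 kcal/mol in the median, by -6.0 kcal/mol to -3.9 kcal/mol in eight of ten; among those counted, this step lies inside that span.

For a further step in this class, the estimate of the reaction energy at ωB97M-V/def2-TZVP is the value at B3LYP-D3(BJ)/def2-SVP less 4.8 kcal/mol, allowing 1.2 kcal/mol, as far as that span reaches from the median; what the margin covers is the shift's spread among the counted steps, not the error of either level.

For this step the rule yields 0.1 kcal/mol less 4.8 kcal/mol, that is -4.7 kcal/mol; at ωB97M-V/def2-TZVP the calculation gives -5.6 kcal/mol, 0.9 kcal/mol away, inside the margin; the rule aside, 5.7 kcal/mol separates the value at B3LYP-D3(BJ)/def2-SVP from the value at ωB97M-V/def2-TZVP.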